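Start at the reactant end of the path, with both molecules still as drawn: `[BH3-:5][NH3+:4].C[C:7](C)=[N:2]c1ccco1>>[BH2:5][NH2:4].C[CH:7](C)[NH:2]c1ccco1`. On the left sits the amine borane `[BH3-:5][NH3+:4]`, with boron B5 bonded to nitrogen N4. As drawn, B5 carries a formal minus charge and N4 a formal plus. Of the hydrogens on these two atoms, the ones to keep in view are H5 on B5 and H4 on N4; the others keep their places in the drawing. Next to it stands the imine `C[C:7](C)=[N:2]c1ccco1`. C7 carries two methyl groups and a double bond to N2, and N2 carries the ring. That ring is a furan: five ring atoms, one of them oxygen.

As drawn, from left to right, this step is a transfer of two hydrogens from an amine borane to an imine.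

Reading across the arrow, two bonds must break, H4-N4 and B5-H5, and two must form, H4-N2 and H5-C7. So H4 moves from N4 to N2, and H5 moves from B5 to C7. Both hydrogens leave the amine borane and both end up on the former double bond of the imine, one at each end of it. C7-N2 drops to a single bond. The right side keeps B5 and N4 bonded in `[BH2:5][NH2:4]`, each short of one hydrogen, and `C[CH:7](C)[NH:2]c1ccco1` has the former H5 on C7 and the former H4 on N2.

Two things matter to anyone planning this step: where the top of the climb lies and how high it stands. To put figures on that, energies are given in electronic energy at B3LYP-D3(BJ)/def2-SVP in the gas phase, unless something else is named, and a barrier is counted from the complex of the two partners. For the bonds, bond orders are Wiberg bond orders in the IAO basis.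

Take H4 on N4 and H5 on B5, with N2 and C7 as the atoms they are heading for. In the calculation, at 3% of the stretch of the path in which the bonds change the electronic energy at B3LYP-D3(BJ)/def2-SVP in the gas phase is 10.1 kcal/mol above the complex of the two partners, with H4-N2 at 1.70 Å (bond order 0.13), H5-C7 at 1.99 Å (0.06), H4-N4 at 1.05 Å (0.77), B5-H5 at 1.22 Å (0.90).

Where does the transition state lie? The transition state comes at 38% of the stretch of the path in which the bonds change. How far have the bond changes come there? Judged by how far the bond changes have come at the transition state, 39% on average (under 40% early, over 60% late), the transition state is early; the per cent of the stretch says where it lies on the way, which is another measure. How do the two bonds at H4 compare at that point? At the transition state, H4-N4 and H4-N2 are about equally far along. And the two bonds at H5? At the transition state, B5-H5 and H5-C7 are about equally far along.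

Now read H4 and H5 at the top of the climb, all four bonds side by side. On the computed path, at 38% of the stretch of the path in which the bonds change the electronic energy at B3LYP-D3(BJ)/def2-SVP in the gas phase is 19.3 kcal/mol above the complex of the two partners, with H4-N2 at 1.36 Å (bond order 0.37), H5-C7 at 1.45 Å (0.39), H4-N4 at 1.22 Å (0.52), B5-H5 at 1.37 Å (0.54).

The point at 38% of that stretch is not the path's end: its energy stands 35.9 kcal/mol above the minimum at the product end of the path. The step comes out with a -16.6 kcal/mol reaction energy in electronic energy between the minima at the two ends of the path at B3LYP-D3(BJ)/def2-SVP in the gas phase.

How high, then, is the climb a chemist has to clear? The climb comes out as a barrier of 19.3 kcal/mol in electronic energy above the complex of the two partners at B3LYP-D3(BJ)/def2-SVP in the gas phase. Beside it stands a barrier of 22.2 kcal/mol in electronic energy above the complex of the two partners at ωB97M-V/def2-TZVP//B3LYP-D3(BJ)/def2-SVP in the gas phase.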